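Note to self, start with what sits at the reacting atoms in `C[B:2](C)[C@H:6]1[CH:7]=[CH:5][CH:4]=[C:9]1c1ccccc1>>C[B:2](C)[C@@:9]1(c2ccccc2)[CH:6]=[CH:7][CH:5]=[CH:4]1`: boron B2 carries two methyl groups and is bonded to C6, and a phenyl group stands on C9, the ring neighbour of C6. As drawn, from left to right, this step is a [1,5]-sigmatropic shift of a boryl group around a cyclopentadiene ring.

The reactant has a five-membered ring, all carbon. C6 is its one saturated ring carbon: it bears the boryl group and one hydrogen, and its ring partners are C7 and C9. With four different groups on it, C6 is drawn as a stereocentre. The other four ring carbons carry the two drawn double bonds, one between C5 and C7, the other between C4 and C9, and a single bond C4-C5 links these two. C4, C5 and C7 bear one hydrogen each. C9 bears no hydrogen: beyond its ring partners C4 and C6, it holds the phenyl group. Boron has three bonds on each side of the arrow, two to methyl carbons and one to a ring carbon.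

Now the changes. B2-C9 forms and B2-C6 breaks, so the boryl group goes over to the neighbouring ring carbon. Around the ring, C6-C7 rises to a double bond and C4-C5 rises to a double bond, while C9-C4 drops to a single bond and C5-C7 drops to a single bond. The methyl groups, the phenyl group and every bond to hydrogen stay where they are.

In the product `C[B:2](C)[C:9]1(c2ccccc2)[CH:6]=[CH:7][CH:5]=[CH:4]1`, C9 is the saturated ring carbon, holding the boryl group and the phenyl group, and C6 is a doubly bonded ring carbon with its one hydrogen.

Both barriers are electronic energies in the gas phase, counted from the reactant at its lowest located minimum, on geometries from B3LYP-D3(BJ)/def2-SVP.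

This step's barrier reads 10.5 kcal/mol at B3LYP/def2-SVP and 9.6 kcal/mol at B3LYP-D3(BJ)/def2-SVP, a move by -0.9 kcal/mol.

Of its class 46 steps are computed alike: for them that move has a median of +0.1 kcal/mol, and eight of ten lie between -0.9 kcal/mol and +0.8 kcal/mol: this step lies at the lower edge of that span.

Between B3LYP/def2-SVP and B3LYP-D3(BJ)/def2-SVP the class's median move is small, +0.1 kcal/mol: on a next step of this class computed alike it is the allowance that counts: 1.0 kcal/mol around the barrier at B3LYP/def2-SVP with the median added, as in eight of ten or more of these steps.

On this step itself 10.5 kcal/mol with the median added gives 10.6 kcal/mol, 1.0 kcal/mol from the 9.6 kcal/mol at B3LYP-D3(BJ)/def2-SVP: within that allowance; with nothing added the two barriers lie 0.9 kcal/mol apart; this step is itself among the 46 steps counted.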